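Notes to self on a four-centre fragmentation. What the forecaster could see: the drawn structures, the bonds that change, the level and the medium. What it could not see: any number from the calculation.

The step is `C[CH2:2][CH:7](O)[CH:9](C)[CH:1]=O>>C/[CH:9]=[CH:7]/O.C[CH2:2][CH:1]=O`. The reactant `C[CH2:2][CH:7](O)[CH:9](C)[CH:1]=O` gives two products, `C/[CH:9]=[CH:7]/O` and `C[CH2:2][CH:1]=O`. Reading the labels: C1 is the formyl carbon, C9 bears a methyl group, C7 bears the hydroxyl group, and C2 is the methylene carbon of the ethyl group. In the reactant the chain is C2, C7, C9, C1. Between reactant and products, C2-C1 forms. C7-C2 breaks. C9-C1 breaks. C7-C9 rises to a double bond in the enol product. The four reacting atoms make a ring of four at the transition state.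

Now the forecast. The forecaster reasoned that orbital overlap in so small a ring would be poor. It reasoned that the migrating formyl carbon would be held weakly by both its old and its new partner. The forecaster thought that the carbonyl group could take up electron density as the old bond to C1 loosened, and that the hydroxyl and methyl groups could stabilise the emerging double bond. It expected that this help would still leave a high barrier. The forecaster argued that the tight ring should keep the two partial bonds to C1 at like, intermediate lengths. On those grounds it expected a central transition state.

Next, the geometry that the calculation gives for the saddle point, with lengths of 1.94 Å for C2-C1 and 2.35 Å for C7-C2 and 1.63 Å for C9-C1 at the transition state. Among the two breaking bonds, C7-C2 at the transition state, 2.35 Å, is longer than C9-C1, 1.63 Å.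

For the bonding I need a definition: by bond order is meant the Wiberg bond order in the IAO basis, by charge the IAO charge, at B3LYP-D3(BJ)/def2-SVP on the data set's geometries. On how far each bond to C1 has come: C2-C1 has made 55% of its change in bond order at the transition state, and C9-C1 has made 21% of its change in bond order. For the other breaking bond, C7-C2 has made 76% of its change in bond order. The bond that ends up double in the enol appears as C7-C9 with a bond order of 1.11. Over the whole ring, on average the three forming and breaking bonds stand at 51% of their change in bond order. The calculation also puts a charge of -0.35 e on C2 and a charge of 0.21 e on C7.

Now the energies, and the convention for them: energies are given in electronic energy at B3LYP-D3/TZVP in the gas phase, unless something else is named, and a barrier is counted from the reactant as the data set optimised it on its own. The energies are the RGD1 data set's own, at B3LYP-D3/TZVP; the set assigned the saddle point to this reaction with a trained classifier and reports no path followed from it at a DFT level; bond orders and charges are ours, at B3LYP-D3(BJ)/def2-SVP on the data set's geometries. The calculation gives a barrier of 78.7 kcal/mol in electronic energy at B3LYP-D3/TZVP in the gas phase (above the reactant as the data set optimised it on its own). For the two sides it gives a reaction energy of 19.6 kcal/mol in electronic energy at B3LYP-D3/TZVP in the gas phase (between the molecules of the two sides, each as the data set optimised it on its own). The way back has a reverse barrier of 59.1 kcal/mol in electronic energy at B3LYP-D3/TZVP in the gas phase (above the separate products, each as the data set optimised it on its own).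

Verdicts, item by item. On the height: the blind forecast of 70.0 kcal/mol for the barrier in electronic energy at B3LYP-D3/TZVP in the gas phase (above the reactant as the data set optimised it on its own) came out 8.7 kcal/mol too low. On the look of the saddle point: the blind forecast that the transition state would be central holds: the saddle point is central. On the new bond: the blind forecast of 2.08 Å for C2-C1 at the transition state came out 0.14 Å too long, which counts as a hit. On the old bond to the formyl carbon: the forecast of 2.12 Å for C9-C1 came out 0.49 Å too long.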